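`C/[CH:10]=[CH:6]/OC(F)(F)F.Clc1ccc([C:3](=[O:1])[O:8][OH:4])cc1>>C[C@H:10]1[C@H:6](OC(F)(F)F)[O:4]1.Clc1ccc([C:3]([OH:1])=[O:8])cc1`

`C/[CH:10]=[CH:6]/Cl.Clc1ccc([C:3](=[O:1])[O:8][OH:4])cc1>>C[C@H:10]1[C@H:6](Cl)[O:4]1.Clc1ccc([C:3]([OH:1])=[O:8])cc1`

One class holds both reactions shown: taken from left to right as drawn, either one is an epoxidation of an alkene by a peracid (the Prilezhaev reaction).

Both reactions have the same peracid on the left-hand side, with a para-chlorophenyl ring on C3. In it, C3 carries O1 as the carbonyl oxygen and also O8, which is joined to O4, and O4 carries H4. Its partner on that side is an alkene with a double bond between C10 and C6 and a methyl group on C10. The right-hand side of each reaction holds an epoxide and a carboxylic acid. The epoxide has a three-membered ring of two carbons and one oxygen. Its ring atoms are C10, C6 and O4. In the acid, O8 is the carbonyl oxygen and O1 carries the former H4. In both reactions C10-O4, C6-O4 and H4-O1 form, while O4-H4 and O4-O8 break. C10-C6 drops to a single bond, C3-O1 drops to a single bond, and O8-C3 rises to a double bond. The one group that is changed stands on C6. In the trifluoromethoxy member, C6 carries a trifluoromethoxy group, bonded through its oxygen; in the chloro member, C6 carries a chloro group. On the left-hand side this group sits on an alkene carbon, on the right-hand side on a ring carbon of the epoxide. On each side it is thus directly on an atom whose bonds change.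

A reaction energy is, for both members, the difference between the separate, relaxed molecules of the two sides, left-hand side subtracted from right-hand side; what is compared throughout is the electronic reaction energy in the gas phase; reaction energies are ranked with their signs, the more negative being the lower, and not ranked at 1.0 kcal/mol or less apart; structures are not part of the comparison: reactants and products are those optimised at B3LYP-D3(BJ)/def2-SVP for both levels.

The trifluoromethoxy member's reaction energy at B3LYP-D3(BJ)/def2-SVP amounts to -52.6 kcal/mol, the chloro member's to -50.7 kcal/mol, so that the trifluoromethoxy member lies 1.9 kcal/mol lower.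

The trifluoromethoxy member has a reaction energy of -49.8 kcal/mol at B3LYP-D3(BJ)/def2-TZVP, the chloro member one of -48.1 kcal/mol; the difference comes to 1.7 kcal/mol, and the lower value belongs to the trifluoromethoxy member.

Subtracting the trifluoromethoxy member's reaction energy from the chloro member's gives the energy of a formal exchange: the chloro member's reaction forwards, the trifluoromethoxy member's backwards.

Putting B3LYP-D3(BJ)/def2-TZVP in place of B3LYP-D3(BJ)/def2-SVP shifts the trifluoromethoxy member's reaction energy by +2.8 kcal/mol and the chloro member's by +2.6 kcal/mol; the difference reads +1.9 kcal/mol at B3LYP-D3(BJ)/def2-SVP and +1.7 kcal/mol at B3LYP-D3(BJ)/def2-TZVP and so changes by 0.2 kcal/mol.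

In this class, where 570 pairs of 412 reactions are counted, one reaction energy shifts by 2.9 kcal/mol and a pair's difference by 0.2 kcal/mol (median sizes); in eight pairs out of ten the difference changes by 0.5 kcal/mol at most; a lower member is named at B3LYP-D3(BJ)/def2-SVP in 314 pairs; at B3LYP-D3(BJ)/def2-TZVP that member stays lower in 302, gives way in none, and the call is too close in 12; this pair was itself counted.

In the case of one more pair from this class, carry the difference at B3LYP-D3(BJ)/def2-SVP over unchanged; eight times out of ten the difference at B3LYP-D3(BJ)/def2-TZVP lies within 0.5 kcal/mol of that; in 302 of the 314 ranked pairs the lower member stays the same; one reaction energy alone shifts by 2.9 kcal/mol in the median, at least double the 0.2 kcal/mol of a difference; the 0.5 kcal/mol reflects how the differences scatter, not how accurate either level is.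

In this pair the difference changes by 0.2 kcal/mol, within the rule's 0.5 kcal/mol; at B3LYP-D3(BJ)/def2-SVP as at B3LYP-D3(BJ)/def2-TZVP, the lower reaction energy belongs to the trifluoromethoxy member.

How often such an estimate holds was counted on some computed cases of the class; for further cases it may hold less often.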